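The exam question: for the step `CC[N+:2](=[CH2:1])[O-:4].O=C(C(F)(F)F)[CH:5]=[CH2:3]>>CC[N:2]1[CH2:1][CH2:3][C@H:5](C(=O)C(F)(F)F)[O:4]1`, which bonds change, and how high is the barrier?

Two bonds have to be made, C1-C3 and O4-C5, and no connection between atoms is broken outright. C1-N2 drops to a single bond. C3-C5 drops to a single bond. N2-O4 is drawn as a single bond on both sides.

Start from the partners. The nitrone `[CH2:1]=[N+:2]([O-:4])CC` has its methylene carbon C1 double-bonded to N2. N2 also carries the ethyl group and O4, with a formal positive charge on N2 and a formal negative charge on O4. The vinyl ketone `[CH2:3]=[CH:5]C(=O)C(F)(F)F` has a terminal methylene carbon C3 double-bonded to C5, and C5 carries the carbonyl group, whose other substituent is a trifluoromethyl group. The labels say how the two molecules meet: C1 joins the terminal carbon C3, and O4 joins C5, the carbon bearing the ketone group. The nitrone brings three ring atoms, C1, N2 and O4, and the vinyl group brings two, C3 and C5. The product `CC[N:2]1[CH2:1][CH2:3][C@H:5](C(=O)C(F)(F)F)[O:4]1` is a five-membered ring, an isoxazolidine, running N2, C1, C3, C5, O4 and back to N2. Neither N2 nor O4 carries a formal charge there, and C5 is a stereocentre, drawn with one configuration. Both new bonds belong to the same step. At the transition state the reacting atoms form a ring of five atoms, and the calculation has it exo, with the ketone's carbonyl group s-cis to the reacting C3-C5 double bond.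

No structure was relaxed in a solvent: each number there rests on single points at the gas-phase geometries and is set against the gas phase; energies are electronic, at B3LYP-D3(BJ)/def2-SVP, the barrier counted from the complex of the two partners; 0.5 kcal/mol or less counts as about the same. For this saddle point the calculation gives a barrier of 10.5 kcal/mol in the gas phase. With the conductor-like model, acetonitrile lowers the barrier by 1.5 kcal/mol; toluene lowers it by 0.7 kcal/mol. The ethyl group stands on N2 in both the nitrone and the product. With SMD, acetonitrile lowers the barrier by 2.2 kcal/mol; toluene lowers it by 1.1 kcal/mol. The trifluoromethyl group stays on the carbonyl carbon attached to C5 as drawn. The two continuum models part most for acetonitrile: SMD gives a barrier 0.7 kcal/mol lower than the conductor-like model. Charges are IAO charges. The labelled atoms are C1, the methylene carbon of the nitrone; N2, its nitrogen; O4, its oxygen; C3, the terminal carbon of the vinyl group; and C5, the vinyl carbon bearing the ketone group; at them C1-C3 forms, O4-C5 forms, C1-N2 drops to a single bond and C3-C5 drops to a single bond. The labelled atoms bear 0.16 e less charge, whatever its sign, at the transition state than at the reactant end of the path. In every 100 steps computed alike whose labelled atoms bear over 0.10 e less charge, signs aside, at the transition state, acetonitrile in the conductor-like model lowers the barrier in 31, raises it in 33 and leaves it about the same in 36: this step belongs to the 31 with the lower barrier; in SMD acetonitrile lowers this step's barrier.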